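`O=[C:3]=[C:9](Cl)Cl.CC[C:8]#[C:6]C1OCCO1`

Two bonds have to be made, C9-C6 and C3-C8, and we write them into the whole step: `O=[C:3]=[C:9](Cl)Cl.CC[C:8]#[C:6]C1OCCO1>>CC[C:8]1=[C:6](C2OCCO2)[C:9](Cl)(Cl)[C:3]1=O`. As drawn, no bond breaks outright. C9-C3 is drawn double on the left and single on the right, and C8-C6 is drawn triple on the left and double on the right. Reading the atoms off the board, C3 carries the oxygen and C9 carries both chlorines in one molecule; in the other, C8 carries the ethyl group and C6 carries the five-membered ring with its two oxygens. The product has a four-membered ring with C3, C9, C6 and C8 around it. As drawn, from left to right, this step is a [2+2] cycloaddition of a ketene with an alkyne to a cyclobutenone.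

We have one saddle point for this step, and it and the minima on both sides are optimised at B3LYP-D3(BJ)/def2-SVP. Every other level we look at is a single point on those geometries. Three questions stand on the board. How high is the barrier at the level of the geometry? What does each of the other levels do to that number? And what happens to the reaction energy from level to level? What follows is electronic energy at B3LYP-D3(BJ)/def2-SVP in the gas phase, with each barrier counted from the separated molecules, wherever nothing else is named.

We take the shifts to begin with, one level at a time: one functional on two basis sets, and then a second functional. Going from B3LYP-D3(BJ)/def2-SVP to M06-2X/6-311+G(d,p)//B3LYP-D3(BJ)/def2-SVP, in electronic energy in the gas phase, raises the barrier, counted from the separated molecules, by 5.1 kcal/mol. Now we keep that functional and change the basis set: going from B3LYP-D3(BJ)/def2-SVP to M06-2X/def2-TZVP//B3LYP-D3(BJ)/def2-SVP, in electronic energy in the gas phase, raises the barrier, counted from the separated molecules, by 7.8 kcal/mol. Now we change the functional and keep that basis set: going from B3LYP-D3(BJ)/def2-SVP to ωB97M-V/def2-TZVP//B3LYP-D3(BJ)/def2-SVP, in electronic energy in the gas phase, raises the barrier, counted from the separated molecules, by 7.1 kcal/mol.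

Now for the barriers themselves, in the same order of levels, with the geometry's own level at the head of the list. The barrier in electronic energy above the separated molecules in the gas phase, always with the saddle point and the minima on both sides as optimised at B3LYP-D3(BJ)/def2-SVP, comes to 5.5 kcal/mol at B3LYP-D3(BJ)/def2-SVP, 10.6 kcal/mol at M06-2X/6-311+G(d,p), 13.3 kcal/mol at M06-2X/def2-TZVP and 12.6 kcal/mol at ωB97M-V/def2-TZVP.

The two ends of the step remain, the separate molecules on the left and the product on the right. For the level of the geometry, the calculation arrives at a reaction energy of -62.2 kcal/mol between the separate, relaxed molecules of the two sides, in electronic energy at B3LYP-D3(BJ)/def2-SVP in the gas phase. The first single point brings a reaction energy of -58.9 kcal/mol between the separate, relaxed molecules of the two sides, in electronic energy at M06-2X/6-311+G(d,p)//B3LYP-D3(BJ)/def2-SVP in the gas phase. The second brings a reaction energy of -54.3 kcal/mol between the separate, relaxed molecules of the two sides, in electronic energy at M06-2X/def2-TZVP//B3LYP-D3(BJ)/def2-SVP in the gas phase. The third brings a reaction energy of -58.9 kcal/mol between the separate, relaxed molecules of the two sides, in electronic energy at ωB97M-V/def2-TZVP//B3LYP-D3(BJ)/def2-SVP in the gas phase.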